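The question set: follow the reaction `CC(C)/[CH:9]=[S+:5]/[O-:1].C/[CH:4]=[CH:8]\c1ccoc1>>CC(C)[C@@H:9]1[S:5][O:1][C@H:4](C)[C@@H:8]1c1ccoc1` from the reactant end to the product end, and say where its transition state lies and how high its barrier is.

Start with the groups on the reacting atoms. In the sulfine `CC(C)/[CH:9]=[S+:5]/[O-:1]`, C9 carries an isopropyl group and one hydrogen and is double-bonded to S5. S5 carries O1, and the drawing puts a formal positive charge on S5 and a formal negative charge on O1. In the alkene `C/[CH:4]=[CH:8]\c1ccoc1`, C4 carries a methyl group and one hydrogen. C8 carries one hydrogen and a furan ring, joined through the ring carbon one removed from the ring oxygen. In the product `CC(C)[C@@H:9]1[S:5][O:1][C@H:4](C)[C@@H:8]1c1ccoc1` a five-membered ring has closed, and it runs S5, O1, C4, C8, C9 and back to S5. That drawing has no formal charges, and C9, C4 and C8 are stereocentres.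

Reading the two sides against each other, two bonds must form. C9-C8 joins the carbon with the isopropyl group to the carbon with the furan ring, and O1-C4 joins the oxygen to the carbon with the methyl group. C9-S5 drops to a single bond, and C8-C4 drops to a single bond. S5-O1 is drawn as a single bond on both sides. As drawn, from left to right, this step is a 1,3-dipolar cycloaddition of a sulfine (a thiocarbonyl oxide) to an alkene.

What follows is electronic energy at B3LYP-D3(BJ)/def2-SVP in the gas phase wherever nothing else is named, with each barrier counted from the complex of the two partners. The bond orders are of Wiberg's kind, in the IAO basis and the charges are IAO charges.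

Look at C9-C8 and O1-C4: at 25% of the stretch of the path in which the bonds change the electronic energy at B3LYP-D3(BJ)/def2-SVP in the gas phase is 11.9 kcal/mol above the complex of the two partners, with C9-C8 at 2.54 Å (bond order 0.12), O1-C4 at 2.35 Å (0.13).

Where does the transition state lie? The transition state lies at 49% of the stretch of the path in which the bonds change. The reacting atoms form a ring of five atoms there, and the transition state is endo, with the methyl group as the reference group on the alkene.

How high is the barrier? In the calculation the step has a barrier in electronic energy above the complex of the two partners at B3LYP-D3(BJ)/def2-SVP in the gas phase that comes to 17.2 kcal/mol. Beside it stands a barrier in electronic energy above the complex of the two partners at ωB97M-V/def2-TZVP//B3LYP-D3(BJ)/def2-SVP in the gas phase that comes to 24.2 kcal/mol.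

Is the transition state early or late? Judged by how far the bond changes have come, the transition state is early. The path has a single stage.

Then look again at C9-C8 and O1-C4: at 76% of the stretch of the path in which the bonds change the electronic energy at B3LYP-D3(BJ)/def2-SVP in the gas phase is 5.0 kcal/mol above the complex of the two partners, with C9-C8 at 1.97 Å (bond order 0.74), O1-C4 at 1.76 Å (0.73).

At 76% of that stretch the path is not yet at its end: the energy there lies 35.9 kcal/mol above the minimum at the product end of the path. The step has a reaction energy in electronic energy between the minima at the two ends of the path at B3LYP-D3(BJ)/def2-SVP in the gas phase that comes to -30.9 kcal/mol. The def2-SVP basis is too small for the bonds of oxidised sulfur. With the geometries unchanged, a better level, ωB97M-V/def2-TZVP, gives this step a reaction energy of -26.9 kcal/mol.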